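In the labelled step `C/[CH:7]=[CH:10]/C.Fc1cc(F)cc([C:1](=[O:3])[O:2][OH:9])c1>>C[C@@H:7]1[C@@H:10](C)[O:9]1.Fc1cc(F)cc([C:1]([OH:3])=[O:2])c1` the alkene carbons C7 and C10 each carry one methyl group and one hydrogen. On the other partner, O9 stands at the end of the peroxide chain and bears H9, and O2 joins it to C1. C1 also bears the doubly bonded O3 and an aryl ring with two fluorine atoms.

The step drawn here, read from left to right, is an epoxidation of an alkene by a peracid (the Prilezhaev reaction).

Read off the drawing, C7-O9, C10-O9 and H9-O3 form, while O9-H9 and O9-O2 break.

The forecaster reasoned that the methyl groups would make the alkene a better nucleophile toward O9. The forecaster reasoned that the two fluorine atoms would make O9 more electrophilic, and that both effects would lower the barrier. The forecaster pictured H9 still on O9 at the saddle point, and it expected H9 to slide over to O3 only after the saddle. The forecaster concluded that C7-O9 would change before O9-H9. The forecaster reasoned that this later proton shift would give the path two stages through its one transition state. The forecaster expected long carbon-oxygen distances and a moderately stretched O9-O2 at the saddle point, and it judged that the transition state would be early.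

For the calculation, unless the sentence names something else, read every energy as electronic energy at B3LYP-D3(BJ)/def2-SVP in the gas phase and every barrier as measured from the complex of the two partners. By bond order is meant the Wiberg bond order in the IAO basis.

How far does O9 stand from C7 and C10, and how far does H9 stand from O3? At 3% of the stretch of the path in which the bonds change, the electronic energy at B3LYP-D3(BJ)/def2-SVP in the gas phase is 8.3 kcal/mol above the complex of the two partners, with C7-O9 at 2.43 Å (bond order 0.06), C10-O9 at 2.43 Å (0.06), H9-O3 at 1.74 Å (0.10), O9-H9 at 0.99 Å (0.75), O9-O2 at 1.51 Å (0.89).

Where does the transition state lie? The transition state lies at 35% of the stretch of the path in which the bonds change.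

How high is that saddle point? The calculation gives a barrier of 23.3 kcal/mol in electronic energy above the complex of the two partners at ωB97M-V/def2-TZVP//B3LYP-D3(BJ)/def2-SVP in the gas phase. Next to it stands a barrier of 15.1 kcal/mol in electronic energy above the complex of the two partners at B3LYP-D3(BJ)/def2-SVP in the gas phase. The blind forecast of 14.0 kcal/mol for the barrier in electronic energy above the complex of the two partners at B3LYP-D3(BJ)/def2-SVP in the gas phase turned out 1.1 kcal/mol too low, which counts as a hit.

On the position of the saddle point, the blind forecast that the transition state would be early holds: judged by how far the bond changes have come at the transition state, 25% on average (under 40% early, over 60% late), the transition state is early; the per cent of the stretch says where it lies on the way, which is another measure.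

Do C7-O9 and C10-O9 change at one moment, or one after the other? Along the path C7-O9 and C10-O9 change together.

And the two bonds at H9, do they part company? Along the path H9-O3 and O9-H9 change together.

Which comes first, C7-O9 or O9-H9? The blind forecast that C7-O9 would change before O9-H9 along the path holds: along the path C7-O9 changes before O9-H9.

At what point of the stretch does O9-O2 reach its midpoint? O9-O2 is half changed at 39% of the stretch of the path in which the bonds change.

How many stages does the path have? The blind forecast that the path would run in two stages does not hold: the path has a single stage.

How much is left of O9-O2, and where does H9 stand between O9 and O3 further along? At 78% of the stretch of the path in which the bonds change, the electronic energy at B3LYP-D3(BJ)/def2-SVP in the gas phase is 4.0 kcal/mol below the complex of the two partners, with C7-O9 at 1.71 Å (bond order 0.70), C10-O9 at 1.73 Å (0.69), H9-O3 at 1.50 Å (0.28), O9-H9 at 1.12 Å (0.57), O9-O2 at 2.19 Å (0.09).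

At 78% of that stretch the path is not yet at its end: the energy there lies 57.9 kcal/mol above the minimum at the product end of the path. The step has a reaction energy that comes to -61.9 kcal/mol in electronic energy between the minima at the two ends of the path at B3LYP-D3(BJ)/def2-SVP in the gas phase.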